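Start with what hangs on each reacting atom in `C/[N:7]=[N+:4](\C)[N-:8]c1ccc(F)cc1.Cl[C:3]#[CH:1]>>C[N:7]1[N:4](C)[N:8](c2ccc(F)cc2)[CH:1]=[C:3]1Cl`. As drawn, from left to right, this step is a 1,3-dipolar cycloaddition of an azimine to an alkyne.

The open chain of three nitrogens runs N7, N4, N8. N7, at one end, carries a methyl group and is drawn with a double bond to N4. N4, in the middle, carries a second methyl group and the formal positive charge. N8, at the other end, carries a para-fluorophenyl group and the formal negative charge, and a single bond joins it to N4 as drawn. The partner is chloroacetylene, a two-carbon alkyne: C3 carries the chlorine and C1 carries a hydrogen. The two ends of the alkyne differ, and so do the two ends of the nitrogen chain, one with a methyl group and one with an aryl group. As drawn, the methyl-bearing N7 pairs with the chlorine-bearing C3, and the aryl-bearing N8 pairs with the hydrogen-bearing C1.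

Two bonds form, N7-C3 and N8-C1. N7-N4 drops to a single bond, and C3-C1 drops to a double bond. N4-N8 is drawn as a single bond on both sides of the arrow. What is new in the product is a neutral five-membered ring of three nitrogens in a row and two carbons. N7 now bears its methyl group and C3, N8 bears its aryl group and C1, and N4 stands between them with its methyl group. C3 still bears the chlorine and C1 the hydrogen.

Both barriers are electronic energies in the gas phase, counted from the separated molecules, on geometries from B3LYP-D3(BJ)/def2-SVP. +3.9 kcal/mol: by so much this step's barrier moves from B3LYP-D3(BJ)/def2-SVP, 11.8 kcal/mol, to ωB97M-V/def2-TZVP, 15.7 kcal/mol. Eight of ten of the 255 steps of its class computed alike show a move between +3.8 kcal/mol and +7.3 kcal/mol, with a median of +6.0 kcal/mol: this step lies inside that span. The barrier at B3LYP-D3(BJ)/def2-SVP with the class's median added came within 2.2 kcal/mol of the barrier at ωB97M-V/def2-TZVP in eight of ten or more of these steps: allow for as much on a next step of the class. Held against this step: the sum, 17.8 kcal/mol, lies 2.1 kcal/mol from the barrier at ωB97M-V/def2-TZVP, 15.7 kcal/mol: inside the allowance.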